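Start with what the drawings show. The diene `[CH2:8]=[CH:3][C:5](=[CH2:7])Cl` carries its chlorine on C5, an inner carbon of the four-carbon chain, and C5 is joined to the methylene end C7. The other inner carbon, C3, bears only hydrogen and is joined to the methylene end C8. The partner `C[N:6]=[O:2]` is small: a methyl group on N6, and N6 doubly bonded to O2. With labels the whole change is `Cl[C:5]([CH:3]=[CH2:8])=[CH2:7].C[N:6]=[O:2]>>C[N:6]1[CH2:8][CH:3]=[C:5](Cl)[CH2:7][O:2]1`.

Reading across the arrow, two bonds form. C8-N6 is a new bond at the methylene end away from the chlorine, and C7-O2 is a new bond at the methylene end next to the chlorinated carbon. Inside the diene, C8-C3 drops to a single bond and C5-C7 drops to a single bond, while C3-C5 rises to a double bond. N6-O2 drops to a single bond and stays in place as a link of the product ring. The product `CN1CC=C(Cl)CO1` is a six-membered ring holding nitrogen and oxygen side by side, with the chlorine now on the ring's double bond.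

At the saddle point the reacting atoms form a ring of six atoms, and its shape is endo. That saddle point, and the minima on both sides of it, were optimised at B3LYP-D3(BJ)/def2-SVP; every other level named below is a single point on those same structures.

For somebody planning this addition, the open questions are plain. How high is the barrier? How much energy is released? And how far does the barrier differ from one level to another?

A convention comes before any answer: energies are given in electronic energy at B3LYP-D3(BJ)/def2-SVP in the gas phase, unless something else is named, and a barrier is counted from the separated molecules. At the geometry's own level the step has a barrier in electronic energy above the separated molecules at B3LYP-D3(BJ)/def2-SVP in the gas phase that comes to 4.4 kcal/mol. For the energy of the ring closure, the same level returns a reaction energy in electronic energy between the separate, relaxed molecules of the two sides at B3LYP-D3(BJ)/def2-SVP in the gas phase that comes to -36.9 kcal/mol.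

Now the other levels, one after another. With the basis set kept, the calculation finds a barrier in electronic energy above the separated molecules at PBE0-D3(BJ)/def2-SVP//B3LYP-D3(BJ)/def2-SVP in the gas phase that comes to 3.7 kcal/mol. Against the geometry's own level, going from B3LYP-D3(BJ)/def2-SVP to PBE0-D3(BJ)/def2-SVP//B3LYP-D3(BJ)/def2-SVP, in electronic energy in the gas phase, moves the barrier, counted from the separated molecules, by 0.7 kcal/mol, which counts as about the same.

Next comes a barrier in electronic energy above the separated molecules at ωB97X-D/6-311+G(d,p)//B3LYP-D3(BJ)/def2-SVP in the gas phase that comes to 11.2 kcal/mol. As for the shift, going from B3LYP-D3(BJ)/def2-SVP to ωB97X-D/6-311+G(d,p)//B3LYP-D3(BJ)/def2-SVP, in electronic energy in the gas phase, raises the barrier, counted from the separated molecules, by 6.8 kcal/mol.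

That name with the other basis set has a barrier in electronic energy above the separated molecules at ωB97X-D/def2-TZVP//B3LYP-D3(BJ)/def2-SVP in the gas phase that comes to 12.9 kcal/mol. Here going from B3LYP-D3(BJ)/def2-SVP to ωB97X-D/def2-TZVP//B3LYP-D3(BJ)/def2-SVP, in electronic energy in the gas phase, raises the barrier, counted from the separated molecules, by 8.4 kcal/mol.

One level remains, and it yields a barrier in electronic energy above the separated molecules at ωB97M-V/def2-TZVP//B3LYP-D3(BJ)/def2-SVP in the gas phase that comes to 13.5 kcal/mol. Set against the starting level, going from B3LYP-D3(BJ)/def2-SVP to ωB97M-V/def2-TZVP//B3LYP-D3(BJ)/def2-SVP, in electronic energy in the gas phase, raises the barrier, counted from the separated molecules, by 9.1 kcal/mol.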